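In `CCO/[C:3]([CH3:6])=[CH:2]/[C:1](C)=[O:4]>>CCO[C:3](=[CH2:6])/[CH:2]=[C:1](/C)[OH:4]`, the bond to be made is H6-O4 and the bond to be broken is H6-C6. As drawn, from left to right, this step is a [1,5] sigmatropic shift of hydrogen from a methyl group, cis to the carbonyl group, to the oxygen of an enone or enal, giving a dienol. The reactant, `CCO/[C:3]([CH3:6])=[CH:2]/[C:1](C)=[O:4]`, is an open-chain enone: C1 is the carbonyl carbon, O4 the carbonyl oxygen, and the carbon-carbon double bond lies between C2 and C3. C3 carries an ethoxy group, alongside the methyl group whose carbon, C6, holds H6. C1 bears a methyl group of its own, which takes no part in the bond changes. The product, `[CH2:6]=[C:3](/[CH:2]=[C:1](/C)[OH:4])OCC`, is an open-chain dienol: O4 now bears the former H6 as a hydroxyl group, and C6 has become a methylene end. Around the chain, C6-C3 rises to a double bond and C3-C2 drops to a single bond. Likewise, C2-C1 rises to a double bond and C1-O4 drops to a single bond. The ethoxy group therefore stands on a carbon of the new terminal double bond. For both reaction energies the reactant side's energy is taken off the product side's: a difference between the reactant and the product, each at its lowest located minimum; in this class one molecule becomes another; the geometries, the harmonic frequencies and the energies all come from one level, B3LYP-D3(BJ)/def2-SVP in the gas phase; each species counts as an ideal gas at 1 atm, 298.15 K. A correction of +1.5 kcal/mol leads from this step's reaction energy of 9.3 kcal/mol in electronic energy to 10.8 kcal/mol in free energy. By itself the entropy term is +1.1 kcal/mol: no molecule is gained or lost, so little free motion is traded for vibration or back; beside the entropy term stands +0.4 kcal/mol of zero-point energy and thermal enthalpy. Taking every class together, over 14,077 computed steps in which one molecule becomes another, none larger than 26 non-hydrogen atoms, the corrections centre on a median of 0.0 kcal/mol, with four in five between -1.7 kcal/mol and +2.8 kcal/mol; where no class is known, nothing is added to the electronic reaction energy; keep a margin of 2.8 kcal/mol. Set apart as this class, 153 counted steps show a median correction of +1.3 kcal/mol, with +0.9 kcal/mol to +1.9 kcal/mol for four in five; this step's own correction lies inside that range. The reaction energy in free energy of a further step of this class is estimated by its electronic reaction energy plus 1.3 kcal/mol, the margin being 0.6 kcal/mol, that range's farthest reach from its median; it is the correction's spread that the margin measures: how accurate the reaction energy is at this level is another matter. On this step the coarser rule adds nothing: 9.3 kcal/mol against 10.8 kcal/mol computed, 1.5 kcal/mol apart, inside the coarser rule's margin of 2.8 kcal/mol. With the class known, 9.3 kcal/mol plus 1.3 kcal/mol comes to 10.6 kcal/mol, which leaves 0.2 kcal/mol to the computed 10.8 kcal/mol, inside the class's margin of 0.6 kcal/mol; here the class's rule comes nearer.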